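`CC(=O)[N-:4]/[N+:1](C)=[N:6]/C(F)(F)F.FC(F)(F)[C:7]#[CH:3]>>CC(=O)[N:4]1[N:1](C)[N:6](C(F)(F)F)[CH:3]=[C:7]1C(F)(F)F`

`CC(=O)[N-:4]/[N+:1](C)=[N:6]/C(F)F.FC(F)(F)[C:7]#[CH:3]>>CC(=O)[N:4]1[N:1](C)[N:6](C(F)F)[CH:3]=[C:7]1C(F)(F)F`

Taken from left to right as drawn, the one reaction is a 1,3-dipolar cycloaddition of an azimine to an alkyne and so is the other.

The single change between the two structures is the group on N6: a trifluoromethyl group in the trifluoromethyl member, a difluoromethyl group in the difluoromethyl member, where a hydrogen takes the place of one fluorine. On the left-hand side of each reaction stand two separate molecules. One is an open chain of three nitrogens, N4, N1 and N6. N4 carries an acetyl group and a formal negative charge; N1 carries a methyl group and a formal positive charge and is joined to N6 by a double bond. The other molecule, the same in both members, is a terminal alkyne: C3 bears a hydrogen, C7 a trifluoromethyl group, and a triple bond joins them. On the right-hand side stands one neutral molecule with a five-membered ring of N4, N1, N6, C3 and C7. Two bonds form, N6-C3 and N4-C7. No bond between labelled atoms is gone: N6-N1 drops to a single bond and C3-C7 drops to a double bond. The varied group sits directly on N6, an atom whose bonds change, on both sides of the reaction: on the left at the end of the nitrogen chain, on the right on a ring atom between N1 and C3. The atom that differs between the members, hydrogen or fluorine, stands on the carbon attached to N6.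

A reaction energy is, for both members, the difference between the separate, relaxed molecules of the two sides, left-hand side subtracted from right-hand side; only the medium changes; the reaction energies stay electronic and at B3LYP-D3(BJ)/def2-SVP; a difference of 1.0 kcal/mol or less is too close to call; above that, the lower reaction energy is the more negative or less positive one; the four numbers rest on the structures optimised in the gas phase. Taken in the gas phase, the reaction energy is -69.0 kcal/mol in the trifluoromethyl member's case and -72.5 kcal/mol in the difluoromethyl member's, so that the difluoromethyl member lies 3.5 kcal/mol lower. In a conductor-like polarizable continuum model of acetonitrile the reaction energy of the trifluoromethyl member is -65.5 kcal/mol and that of the difluoromethyl member -71.0 kcal/mol: the difluoromethyl member is lower in reaction energy by 5.5 kcal/mol. The difluoromethyl member's reaction energy less the trifluoromethyl member's equals the energy of an exchange on paper, in which the difluoromethyl member's reaction runs forwards and the trifluoromethyl member's backwards. On going from the gas phase to the conductor-like model of acetonitrile the reaction energy of the trifluoromethyl member shifts by +3.5 kcal/mol, the one of the difluoromethyl member by +1.5 kcal/mol: the difference goes from -3.5 kcal/mol to -5.5 kcal/mol, a change of 2.0 kcal/mol. In this class, where 570 pairs of 377 reactions are counted, 1.4 kcal/mol is the median size of a difference's change, 6.7 kcal/mol that of a reaction energy's shift; in eight pairs out of ten the change is 3.1 kcal/mol or less; a lower member is named in the gas phase in 447 pairs; in the conductor-like model of acetonitrile that member stays lower in 399, gives way in 4, and the call is too close in 44; this pair was itself counted. Given a further pair from this class, carry the difference in the gas phase over unchanged; eight times out of ten the difference in the conductor-like model of acetonitrile lies within 3.1 kcal/mol of that; of the 447 ranked pairs the ranking survives in 399; for a single reaction energy the median shift is 6.7 kcal/mol, two times the difference's 1.4 kcal/mol or more; agreement between the two settings is counted; the accuracy of the continuum model is a separate matter. This pair's own difference changes by 2.0 kcal/mol between the two settings, within the rule's 3.1 kcal/mol; the ranking is the same both times: the difluoromethyl member lies lower in the gas phase and in the conductor-like model of acetonitrile.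

How often such an estimate holds was counted on some computed cases of the class; for further cases it may hold less often.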